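`CC[C:9]([N-:6][N+:4]#[C:1]C)=[O:5]`

A: The one bond to be made is C1-O5, and the step as drawn marks none for breaking: `CC[C:9]([N-:6][N+:4]#[C:1]C)=[O:5]>>CC[c:9]1[n:6][n:4][c:1](C)[o:5]1`.
B: Walk me through the atoms of the reactant.
A: C1 carries the methyl group and has a triple bond to N4. N4 is bonded to N6, and N6 to C9. C9 carries the ethyl group and has a double bond to O5. N4 bears a formal positive charge and N6 a formal negative one, so the open chain is neutral overall.
B: And the other side?
A: The product has a five-membered ring with two neighbouring nitrogens and one oxygen. The oxygen stands between the two ring carbons, one with the methyl group, the other with the ethyl group. The formal charges are gone.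
B: O5 starts with one neighbour, C9, and ends with two. C1 starts with two neighbours, the methyl carbon and N4, and ends with three.
A: The bonds N6-C9, C1-N4 and C9-O5 are drawn differently on the two sides as well.
B: What do we call the step?
A: As drawn, from left to right, this step is a ring closure of an N-acyl nitrile imine to a 1,3,4-oxadiazole.
B: On what footing do the numbers stand?
A: What follows is electronic energy at B3LYP-D3(BJ)/def2-SVP in the gas phase wherever nothing else is named, with each barrier counted from the minimum at the reactant end of the path. Also, by bond order is meant the Wiberg bond order in the IAO basis.
B: Then the path. Where does the transition state lie?
A: The transition state lies at 25% of the stretch of the path in which the bonds change.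
B: What does C1-O5 look like at that point?
A: 25% into the stretch of the path in which the bonds change, the electronic energy at B3LYP-D3(BJ)/def2-SVP in the gas phase stands at 6.9 kcal/mol above the minimum at the reactant end of the path; C1-O5 is 2.33 Å long (bond order 0.20).
B: How high is the barrier?
A: The calculation gives a barrier in electronic energy above the minimum at the reactant end of the path at B3LYP-D3(BJ)/def2-SVP in the gas phase that comes to 6.9 kcal/mol. Beside it stands a barrier in electronic energy above the minimum at the reactant end of the path at ωB97M-V/def2-TZVP//B3LYP-D3(BJ)/def2-SVP in the gas phase that comes to 4.8 kcal/mol.
B: How far has the bond change come at the transition state?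
A: Judged by how far the bond change has come at the transition state, 15% (under 40% early, over 60% late), the transition state is early; the per cent of the stretch says where it lies on the way, which is another measure. Along the path the bonds change in one stage.
B: Where does C1-O5 pass the middle of its change?
A: C1-O5 reaches half of its change at 61% of the stretch of the path in which the bonds change.
B: Take the next point on C1-O5.
A: 75% into the stretch of the path in which the bonds change, the electronic energy at B3LYP-D3(BJ)/def2-SVP in the gas phase stands at 7.5 kcal/mol below the minimum at the reactant end of the path; C1-O5 is 1.74 Å long (bond order 0.74). At 75% of that stretch the path is not yet at its end: the energy there lies 24.6 kcal/mol above the minimum at the product end of the path. The step comes with a reaction energy in electronic energy between the minima at the two ends of the path at B3LYP-D3(BJ)/def2-SVP in the gas phase that comes to -32.1 kcal/mol. This step's reaction energy is better taken from ωB97M-V/def2-TZVP, which on the same geometries gives -40.9 kcal/mol.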